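Before any number is trusted, it is worth asking what the drawn structures alone tell us. The starting material `C[c:9]1o[c:4](O)[c:1](O)[cH:3]1` is a five-membered ring of four carbons and one oxygen. C9 bears a methyl group and is bonded to the ring oxygen. C4 is bonded to the same oxygen and carries a hydroxyl group. C1, next to C4, carries the second hydroxyl group, and C3, between C1 and C9, bears only a hydrogen.

What has to happen to reach `C[C@@:9]12O[C@:4]1(O)[C:1](O)=[CH:3]2`? C4 and C9 are both attached to the ring oxygen, and in the product they are also joined to each other, so the C4-C9 bond forms across the ring. That leaves the oxygen, C4 and C9 in a three-membered ring fused to a four-membered carbon ring. The double bonds move as well: C4-C1 drops to a single bond, C9-C3 drops to a single bond, and C1-C3 rises to a double bond. At the saddle point the reacting atoms C4 and C9 form a ring of three atoms with the bridging oxygen.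

How high is the climb, and what does the product cost against the starting material? An energy means nothing until its convention is fixed: energies are given in electronic energy at B3LYP-D3(BJ)/def2-SVP in the gas phase, unless something else is named, and a barrier is counted from the minimum at the reactant end of the path. For the level at which the geometries were optimised, the calculation gives a barrier in electronic energy above the minimum at the reactant end of the path at B3LYP-D3(BJ)/def2-SVP in the gas phase that comes to 94.1 kcal/mol. For the other end of the path it gives a 59.5 kcal/mol reaction energy in electronic energy between the minima at the two ends of the path at B3LYP-D3(BJ)/def2-SVP in the gas phase.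

A sceptic now asks how much of this belongs to the step and how much to the choice of level. What does the dispersion term contribute? According to the calculation, at B3LYP-D3(BJ)/def2-SVP, in electronic energy, the D3(BJ) dispersion term moves the barrier, counted from the minimum at the reactant end of the path, by 0.5 kcal/mol, which counts as about the same. The reaction energy with that term left out appears as a 59.3 kcal/mol reaction energy in electronic energy between the minima at the two ends of the path at B3LYP/def2-SVP//B3LYP-D3(BJ)/def2-SVP in the gas phase.

What does the next level give? Here the calculation finds that, set against B3LYP-D3(BJ)/def2-SVP, M06-2X/def2-TZVP//B3LYP-D3(BJ)/def2-SVP raises the barrier, counted from the minimum at the reactant end of the path, by 1.1 kcal/mol, both in electronic energy in the gas phase. For the product side it gives a 56.0 kcal/mol reaction energy in electronic energy between the minima at the two ends of the path at M06-2X/def2-TZVP//B3LYP-D3(BJ)/def2-SVP in the gas phase. The remaining level yields a 54.3 kcal/mol reaction energy in electronic energy between the minima at the two ends of the path at ωB97M-V/def2-TZVP//B3LYP-D3(BJ)/def2-SVP in the gas phase.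

How do the four barriers stand side by side? The calculation finds that, on the geometries optimised at B3LYP-D3(BJ)/def2-SVP, the saddle point's and those of the minima on both sides, the barrier in electronic energy above the minimum at the reactant end of the path in the gas phase comes to 94.1 kcal/mol at B3LYP-D3(BJ)/def2-SVP, 94.6 kcal/mol at B3LYP/def2-SVP, 95.1 kcal/mol at M06-2X/def2-TZVP and 93.0 kcal/mol at ωB97M-V/def2-TZVP.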